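`CCC[CH2:5]/[CH:8]=[CH:9]\[CH:1]=[CH2:3]`

Bonds to keep straight for this one: H5-C5 breaks and H5-C3 forms. That is the whole of the making and breaking as drawn. One hydrogen leaves the saturated carbon C5 and arrives at the terminal methylene carbon C3. The labelled reaction is `CCC[CH2:5]/[CH:8]=[CH:9]\[CH:1]=[CH2:3]>>CCC/[CH:5]=[CH:8]/[CH:9]=[CH:1]\[CH3:3]`.

Reading the reactant `CCC[CH2:5]/[CH:8]=[CH:9]\[CH:1]=[CH2:3]` along the chain: C5 carries H5 and the propyl group, and it is joined to C8. Then come C8, C9, C1 and C3, with double bonds drawn at C8-C9 and C1-C3. In the product `CCC/[CH:5]=[CH:8]/[CH:9]=[CH:1]\[CH3:3]` the double bonds are drawn at C5-C8 and C9-C1, and C3 is a methyl carbon that now holds the former H5. So the carbon skeleton is untouched. C5-C8 rises to a double bond. C9-C1 rises to a double bond. C8-C9 drops to a single bond. C1-C3 drops to a single bond. Both sides are conjugated dienes with the same atoms, one with its diene at the chain end and one with it moved inward.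

Note to self on the set-up: the saddle point and the two minima were optimised at B3LYP-D3(BJ)/def2-SVP in the gas phase, and every other level here is a single point on those structures.

Open questions for these notes. How high is the barrier for moving H5 across? By how much does that number differ when the energy is taken at another level? Which way does each difference go?

Convention before any energy: what follows is electronic energy at B3LYP-D3(BJ)/def2-SVP in the gas phase wherever nothing else is named, with each barrier counted from the reactant at its lowest located minimum.

Shifts, starting from the geometry's own level. With the dispersion term left off, in electronic energy in the gas phase, the change from B3LYP-D3(BJ)/def2-SVP to B3LYP/def2-SVP//B3LYP-D3(BJ)/def2-SVP moves the barrier, counted from the reactant at its lowest located minimum, by 0.2 kcal/mol, which counts as about the same. Next level in the series: in electronic energy in the gas phase, the change from B3LYP-D3(BJ)/def2-SVP to PBE0-D3(BJ)/def2-SVP//B3LYP-D3(BJ)/def2-SVP lowers the barrier, counted from the reactant at its lowest located minimum, by 2.0 kcal/mol. For the remaining level, in electronic energy in the gas phase, the change from B3LYP-D3(BJ)/def2-SVP to ωB97X-D/def2-TZVP//B3LYP-D3(BJ)/def2-SVP raises the barrier, counted from the reactant at its lowest located minimum, by 3.2 kcal/mol.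

Now the barriers themselves, same order of levels: the barrier in electronic energy above the reactant at its lowest located minimum in the gas phase, always with the saddle point and the minima on both sides as optimised at B3LYP-D3(BJ)/def2-SVP, comes to 34.9 kcal/mol at B3LYP-D3(BJ)/def2-SVP, 34.8 kcal/mol at B3LYP/def2-SVP, 32.9 kcal/mol at PBE0-D3(BJ)/def2-SVP and 38.2 kcal/mol at ωB97X-D/def2-TZVP.

Reaction energies get their own paragraph, again in the same order. At the geometry's own level the step has a -3.2 kcal/mol reaction energy in electronic energy between the separate, relaxed molecules of the two sides at B3LYP-D3(BJ)/def2-SVP in the gas phase. The next entry is a -4.6 kcal/mol reaction energy in electronic energy between the separate, relaxed molecules of the two sides at B3LYP/def2-SVP//B3LYP-D3(BJ)/def2-SVP in the gas phase. Then comes a -3.6 kcal/mol reaction energy in electronic energy between the separate, relaxed molecules of the two sides at PBE0-D3(BJ)/def2-SVP//B3LYP-D3(BJ)/def2-SVP in the gas phase. The final entry is a -2.6 kcal/mol reaction energy in electronic energy between the separate, relaxed molecules of the two sides at ωB97X-D/def2-TZVP//B3LYP-D3(BJ)/def2-SVP in the gas phase.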